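`CC(=O)[N-:1]/[N+:8](C)=[N:9]/C(F)(F)F.C[C:4]#[CH:5]>>CC(=O)[N:1]1[N:8](C)[N:9](C(F)(F)F)[C:4](C)=[CH:5]1`

`CC(=O)[N-:1]/[N+:8](C)=[N:9]/C(F)F.C[C:4]#[CH:5]>>CC(=O)[N:1]1[N:8](C)[N:9](C(F)F)[C:4](C)=[CH:5]1`

Taken from left to right as drawn, the one reaction is a 1,3-dipolar cycloaddition of an azimine to an alkyne and so is the other.

Both reactions share everything but one group. In the trifluoromethyl member and in the difluoromethyl member alike, the left-hand side holds two molecules: an azimine, built on a chain of three nitrogen atoms, and an alkyne. In the azimine, N1 bears an acetyl group and a formal negative charge, N8 bears a methyl group and a formal positive charge, and N8 is double-bonded to N9. In the alkyne, a triple bond joins C4, which bears a methyl group, to C5, the terminal carbon with its hydrogen. The right-hand side holds one molecule, a ring of five atoms in the sequence N1, N8, N9, C4, C5, and it carries no formal charge. Two bonds are new there: N9-C4 and N1-C5. The bond N9-N8 drops to a single bond, and C4-C5, triple on the left-hand side, is a double bond on the right-hand side. The group that changes is the one on N9: the trifluoromethyl member carries a trifluoromethyl group there, the difluoromethyl member a difluoromethyl group. On both sides of each reaction this group sits directly on N9, an atom whose bonds change.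

Right-hand side less left-hand side, taken between the separate, relaxed molecules of the two sides: that is either member's reaction energy; neither the kind of energy nor the medium changes: each number is an electronic reaction energy in the gas phase; which member has the lower, that is the more negative, reaction energy is said only for differences above 1.0 kcal/mol; structures are not part of the comparison: reactants and products are those optimised at B3LYP-D3(BJ)/def2-SVP for both levels. For the reaction energy at B3LYP-D3(BJ)/def2-SVP the calculation returns -63.8 kcal/mol for the trifluoromethyl member and -70.5 kcal/mol for the difluoromethyl member: the difluoromethyl member is lower in reaction energy by 6.7 kcal/mol. At ωB97M-V/def2-TZVP, -62.2 kcal/mol is computed as the reaction energy of the trifluoromethyl member, -70.0 kcal/mol as that of the difluoromethyl member; the difference comes to 7.8 kcal/mol, and the lower value belongs to the difluoromethyl member. The difluoromethyl member's reaction energy less the trifluoromethyl member's equals the energy of an exchange on paper, in which the difluoromethyl member's reaction runs forwards and the trifluoromethyl member's backwards. The step from B3LYP-D3(BJ)/def2-SVP to ωB97M-V/def2-TZVP changes the reaction energy of the trifluoromethyl member by +1.6 kcal/mol and that of the difluoromethyl member by +0.5 kcal/mol; the difference between the two changes by 1.1 kcal/mol, from -6.7 kcal/mol to -7.8 kcal/mol. The count for this class covers 570 pairs built from 377 reactions: 1.1 kcal/mol is the median size of a difference's change, 1.6 kcal/mol that of a reaction energy's shift; in eight pairs out of ten the change is 2.0 kcal/mol or less; of 447 pairs with a lower member at B3LYP-D3(BJ)/def2-SVP, that member is still the lower at ωB97M-V/def2-TZVP in 417, the other one in 1, and the call is too close in 29; this pair was itself counted. Given a further pair from this class, the difference at B3LYP-D3(BJ)/def2-SVP serves as the estimate at ωB97M-V/def2-TZVP, to within 2.0 kcal/mol eight times out of ten; in 417 of the 447 ranked pairs the lower member stays the same; single reaction energies are shifted more, but less than twice as much: 1.6 kcal/mol against 1.1 kcal/mol in the median; the accuracy of either level is not what these counts test. This pair's own difference changes by 1.1 kcal/mol between the two settings, within the rule's 2.0 kcal/mol; the ranking is the same both times: the difluoromethyl member lies lower at B3LYP-D3(BJ)/def2-SVP and at ωB97M-V/def2-TZVP.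

How often such an estimate holds was counted on some computed cases of the class; for further cases it may hold less often.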